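Let us look at the one thing we have changed on the board. Here is `[CH:3]#[N+:7][CH2-:2]`, and here is `CC[C:3]#[N+:7][CH2-:2]`: where the hydrogen member carries a hydrogen on C3, the ethyl member carries an ethyl group, and everything else stays as it was. Each of them meets the same ring, `C1CO[CH:1]=[CH:6]C1`. Let us write the hydrogen member out in full: `[CH:3]#[N+:7][CH2-:2].C1CO[CH:1]=[CH:6]C1>>C1CO[C@H:1]2[CH2:2][N:7]=[CH:3][C@H:6]2C1`. Reading across the arrow, we see two bonds form, C3-C6 and C2-C1, while C6-C1 drops to a single bond and C3-N7 drops from a triple to a double bond.

Where does our group sit relative to all this? Directly on C3, an atom that gains a bond. C2, at the other end of the fragment, is reached from C3 through N7, and it gains a bond as well.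

So we have some questions to put. How high is the barrier in each member? At the transition state, what has happened at C3, where the group stands, and what has happened over at C2? And where does each step end?

Here the level is ωB97M-V/def2-TZVP//B3LYP-D3(BJ)/def2-SVP in the gas phase, energies are told in electronic energy and a barrier is measured from the separated molecules, save where something else is named. Taking the barrier now, from the hydrogen member to the ethyl member the barrier in electronic energy above the separated molecules at ωB97M-V/def2-TZVP//B3LYP-D3(BJ)/def2-SVP in the gas phase goes down by 2.6 kcal/mol, from 14.5 kcal/mol to 11.9 kcal/mol.

Next we go to the transition states, one bond at a time. By bond order is meant the Wiberg bond order in the IAO basis, at B3LYP-D3(BJ)/def2-SVP. We begin at C3, the atom that carries the change, with the new bond C3-C6. The two members are about the same in the C3-C6 distance, the share of its change in bond order that C3-C6 has made and the share of its change in bond order that C2-C1 has made, all at the transition state.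

Now we cross N7 to C2. On the board we write C2-C1 measuring 2.38 Å at the transition state of the hydrogen member, and beside it C2-C1 measuring 2.41 Å at the transition state of the ethyl member.

How do the two new bonds stand against each other inside each member? At the transition state of the hydrogen member, C2-C1 and C3-C6 are about equally far along, and C2-C1 and C3-C6 are about equally far along at the transition state of the ethyl member. And where on the path do these saddle points lie? In the calculation, the transition state is early in both members.

Let us follow both members to the end of the step, to `C1CO[C@H:1]2[CH2:2][N:7]=[CH:3][C@H:6]2C1` and to `CC[C:3]1=[N:7][CH2:2][C@@H:1]2OCCC[C@H:6]12`. Between the two sides of the arrow, the reaction energy in electronic energy between the separate, relaxed molecules of the two sides at ωB97M-V/def2-TZVP//B3LYP-D3(BJ)/def2-SVP in the gas phase for the ethyl member, -75.2 kcal/mol, is lower than that for the hydrogen member, -72.7 kcal/mol.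

One more look at the two barriers, with the energies taken at the level of the geometries: the barrier in electronic energy above the separated molecules at B3LYP-D3(BJ)/def2-SVP in the gas phase for the hydrogen member, 11.3 kcal/mol, is higher than that for the ethyl member, 8.7 kcal/mol.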